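Start with a ring of six reacting atoms, and take the methoxy member as your drawing: `CO[c:9]1o[cH:5][cH:7][cH:6]1.COC(OC)[CH:8]=[O:2]>>COC(OC)[C@H:8]1[C@@:9]2(OC)O[C@H:5]([CH:7]=[CH:6]2)[O:2]1`. Follow the labels around that ring. You go from C9 to C6, on to C7 and C5, across to O2, then to C8 and back to C9. Four of these atoms belong to the diene `CO[c:9]1[cH:6][cH:7][cH:5]o1`: C9 and C5 are the two ring carbons beside the ring oxygen, and C6 and C7 stand between them on the other side. The remaining two, C8 and O2, are the carbonyl carbon and oxygen of the aldehyde `COC(C=O)OC`.

Which bonds form? Two of them, C9-C8 and C5-O2. Now look at the drawn bonds inside the ring. C9-C6 drops to a single bond, C7-C5 drops to a single bond, C8-O2 drops to a single bond, and C6-C7 rises to a double bond. The ring oxygen of the diene stays bonded to C9 and C5, and in the product `COC(OC)[C@@H]1O[C@H]2C=C[C@]1(OC)O2` it bridges those two carbons across the new ring of six atoms.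

What differs from member to member? One group, the one on C9. Beside the methoxy member you have the bromo member `Br[c:9]1[cH:6][cH:7][cH:5]o1`, the ethyl member `CC[c:9]1[cH:6][cH:7][cH:5]o1` and the chloro member `Cl[c:9]1[cH:6][cH:7][cH:5]o1`, each meeting the same aldehyde. Notice where the group sits: directly on a reacting atom, on the carbon that gains the new bond to C8. In the product, C9 has four neighbours in every member: the group, the bridging oxygen, C6 and C8. C5, the other end of the diene, carries a hydrogen throughout. You can sort the members by the atom that joins the group to C9: oxygen in the methoxy member, carbon in the ethyl member, a halogen in the bromo and chloro members. On the aldehyde side, C8 bears the dimethoxymethyl group in all four.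

Two questions stand open. How high is the barrier for each member, and what else changes from member to member beside it?

Before any energy, one convention: unless the sentence names something else, read every energy as electronic energy at ωB97M-V/def2-TZVP on geometries from B3LYP-D3(BJ)/def2-SVP in the gas phase and every barrier as measured from the separated molecules. Each member's transition state is the exo one; the endo paths are not compared here. How high, then? Pair the methoxy member with the bromo member, and the barrier in electronic energy above the separated molecules at ωB97M-V/def2-TZVP//B3LYP-D3(BJ)/def2-SVP in the gas phase for the methoxy member, 21.9 kcal/mol, and that for the bromo member, 21.9 kcal/mol, are about the same. Now the other pair: the barrier in electronic energy above the separated molecules at ωB97M-V/def2-TZVP//B3LYP-D3(BJ)/def2-SVP in the gas phase for the ethyl member, 21.0 kcal/mol, is lower than that for the chloro member, 22.1 kcal/mol. How wide is the whole series? The four barriers span a range of 1.1 kcal/mol between the lowest and the highest value of the barrier in electronic energy above the separated molecules at ωB97M-V/def2-TZVP//B3LYP-D3(BJ)/def2-SVP in the gas phase in the series.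

Now take the other quantities one at a time, beginning with the energy of the whole reaction. The calculation gives a reaction energy for the methoxy member of -3.3 kcal/mol in electronic energy between the separate, relaxed molecules of the two sides at ωB97M-V/def2-TZVP//B3LYP-D3(BJ)/def2-SVP in the gas phase. Next comes a reaction energy for the bromo member of -3.7 kcal/mol in electronic energy between the separate, relaxed molecules of the two sides at ωB97M-V/def2-TZVP//B3LYP-D3(BJ)/def2-SVP in the gas phase. Beside it stands a reaction energy for the ethyl member of -2.3 kcal/mol in electronic energy between the separate, relaxed molecules of the two sides at ωB97M-V/def2-TZVP//B3LYP-D3(BJ)/def2-SVP in the gas phase. The fourth value is a reaction energy for the chloro member of -3.8 kcal/mol in electronic energy between the separate, relaxed molecules of the two sides at ωB97M-V/def2-TZVP//B3LYP-D3(BJ)/def2-SVP in the gas phase.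

Next you step inside the saddle point, and for all that comes now, bond orders are Wiberg bond orders in the IAO basis and charges are IAO charges, at B3LYP-D3(BJ)/def2-SVP. C9 carries the group that varies. What charge sits on that carbon? In rising order of the charge on C9 at the transition state: the bromo member, 0.08 e; the chloro member, 0.13 e; the ethyl member, 0.18 e; the methoxy member, 0.35 e. And on C8, its partner from the aldehyde? In rising order of the charge on C8 at the transition state: the methoxy member, 0.07 e; the ethyl member, 0.10 e, and the bromo member, 0.11 e, and the chloro member, 0.11 e, about the same.

How long are the two forming bonds? You find lengths of 1.93 Å for C9-C8 and 1.96 Å for C5-O2 at the transition state of the methoxy member, and lengths of 1.94 Å for C9-C8 and 1.98 Å for C5-O2 at the transition state of the bromo member. The remaining pair shows lengths of 1.91 Å for C9-C8 and 2.00 Å for C5-O2 at the transition state of the ethyl member, and lengths of 1.94 Å for C9-C8 and 1.99 Å for C5-O2 at the transition state of the chloro member.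

How evenly do those two bonds change? The optimised structures give a synchronicity of 0.85 at the transition state of the methoxy member and a synchronicity of 0.83 at the transition state of the bromo member. Beside these stand a synchronicity of 0.80 at the transition state of the ethyl member and a synchronicity of 0.83 at the transition state of the chloro member.

How far have the bonds come at that point? The two forming bonds have made 51% of their change in bond order on average at the transition state of the methoxy member, and the two forming bonds have made 50% of their change in bond order on average at the transition state of the bromo member. Likewise, the two forming bonds have made 51% of their change in bond order on average at the transition state of the ethyl member, and the two forming bonds have made 49% of their change in bond order on average at the transition state of the chloro member. Where on the path does the saddle point stand, then? The transition state is central in all four members.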